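Let us begin with what the forecaster could see: two structures, the list of bonds that change, the level and the medium. It could see no number from the calculation. We put the reaction on the board as drawn: `C[C:8](=O)[C@H:6](C)/[N:2]=[CH:5]\N>>C[C:8](=O)[C@@H:5](N)/[N:2]=[CH:6]\C`.

Reading the left side, C8 is the carbonyl carbon of an acetyl group and is bonded to C6. C6 also carries a methyl group and is bonded to N2, and N2 is double-bonded to C5, which carries the amino group. On the right side, the acetyl group is on C5, next to the amino group, and N2 is double-bonded to C6, which keeps its methyl group. So C8-C5 forms and C6-C8 breaks, while C6-N2 rises to a double bond and C5-N2 drops to a single bond.

The forecaster reasoned that the acetyl group would shift from one end of a carbon-nitrogen-carbon frame to the other. It pictured a four-membered bridged arrangement with C8 partly bonded to both C6 and C5. The forecaster judged a thermal shift of this kind to be electronically poor. It expected the carbonyl carbon to ease the shift only in part. It reasoned that the barrier would stand above that of a concerted pericyclic process with proper orbital overlap.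

For the geometry, the forecaster reasoned that the reactant kept a conjugated amidine fragment and that the product had an isolated imine and an amine. It expected the product to lie somewhat above the reactant, and that should move the transition state a little toward the product side. The bridge would still be nearly symmetric, the forecaster concluded. It expected the breaking C6-C8 to be slightly shorter than the forming C8-C5. It concluded that the transition state would be central.

Now to the calculation, and to the saddle point, which has a single imaginary frequency of 743i cm-1. We take the bond that breaks, which starts with a C6-C8 distance of 1.54 Å at the reactant end of the path. The optimised saddle point has a C6-C8 distance of 2.15 Å at the transition state. The forecast of 2.10 Å for C6-C8 is 0.05 Å shorter than the calculated value and counts as a hit.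

Turning to the bond that forms, the path ends with a C8-C5 distance of 1.55 Å at the product end of the path, and the saddle point has a C8-C5 distance of 2.12 Å at the transition state. The forecast of 2.15 Å for C8-C5 is 0.03 Å longer than the calculated value and counts as a hit. Setting the two side by side, C8-C5 at the transition state, 2.12 Å, and C6-C8, 2.15 Å, are about the same. What does the motion across the saddle look like? C8-C5 makes up 41% of the stretching of the two forming and breaking bonds in the imaginary mode, and C6-C8 makes up 59% of the stretching of the two forming and breaking bonds in the imaginary mode.

How far has each bond come? Charges are IAO charges and bond orders are Wiberg bond orders in the IAO basis, at B3LYP-D3(BJ)/def2-SVP. At the saddle point we find C8-C5 with a bond order of 0.31 at the transition state and C6-C8 with a bond order of 0.35. Within the frame we find C6-N2 with a bond order of 1.27 and C5-N2 with a bond order of 1.27. On the scale from one end of the path to the other, C8-C5 has made 33% of its change in bond order, and C6-C8 has made 65% of its change in bond order. On average the two forming and breaking bonds stand at 49% of their change in bond order. The blind forecast that the transition state would be central holds: this is a central transition state. At the transition state, C6-C8 is further along than C8-C5, and along the path C6-C8 changes before C8-C5. The path has a single stage.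

What do the three carbons carry along the way? For the migrating carbon we have C8 with a charge of 0.38 e at the reactant end of the path beside C8 with a charge of 0.36 e at the transition state. The carbon it leaves has C6 with a charge of -0.04 e at the reactant end of the path beside C6 with a charge of -0.10 e at the transition state. The carbon it joins has C5 with a charge of 0.13 e at the reactant end of the path beside C5 with a charge of 0.04 e at the transition state.

That leaves the energies, and we fix the convention on the board: what follows is electronic energy at ωB97M-V/def2-TZVP on geometries from B3LYP-D3(BJ)/def2-SVP in the gas phase wherever nothing else is named, with each barrier counted from the minimum at the reactant end of the path. The step as a whole carries a 12.0 kcal/mol reaction energy in electronic energy between the minima at the two ends of the path at ωB97M-V/def2-TZVP//B3LYP-D3(BJ)/def2-SVP in the gas phase. Crossing the saddle point means a barrier in electronic energy above the minimum at the reactant end of the path at ωB97M-V/def2-TZVP//B3LYP-D3(BJ)/def2-SVP in the gas phase that comes to 77.8 kcal/mol. The blind forecast of 48.0 kcal/mol for the barrier in electronic energy above the minimum at the reactant end of the path at ωB97M-V/def2-TZVP//B3LYP-D3(BJ)/def2-SVP in the gas phase lies 29.8 kcal/mol under the calculated value.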